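The question is how high the barrier of the step `CC[B:2](CC)[C@@H:8]1[CH:6]=[CH:7][C:5](Br)=[CH:9]1>>CC[B:2](CC)[C@H:6]1[CH:8]=[CH:9][C:5](Br)=[CH:7]1` is, and from what that number is counted. B2 carries two ethyl groups and sits on C8, a ring carbon that also bears one hydrogen. C8 has C6 and C9 as ring neighbours. C6 is doubly bonded to C7, C9 is doubly bonded to C5, and C5 bears the bromine. The ring as drawn has five members. In the product B2 sits on C6, and the bromine stays on C5. So B2-C6 forms and B2-C8 breaks. C8-C9 rises to a double bond, C7-C5 rises to a double bond, C6-C7 drops to a single bond, and C5-C9 drops to a single bond.

As drawn, from left to right, this step is a [1,5]-sigmatropic shift of a boryl group around a cyclopentadiene ring. The two sides of this step are mirror images of one molecule, which a drawing without stereo marks does not show: the step is degenerate.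

A forecast from the structures alone would start at the boron. The forecaster judged boron an especially good migrating group. The forecaster reasoned that the empty p orbital on boron could overlap with C8 and C6 at once. The forecaster pictured a delocalised arrangement on the ring with very little charge separation. The forecaster expected a barrier under that of a hydrogen or carbon shift in the same ring. For the two ends, the forecaster reasoned that the bromine stood in the same relationship to the boron-bearing carbon in both structures. The forecaster concluded that the two ends were mirror images with identical electronic energies. The step should then be thermoneutral.

The answer needs a stated convention. The setting, unless another is named: electronic energy, ωB97M-V/def2-TZVP//B3LYP-D3(BJ)/def2-SVP, the gas phase, with a barrier measured from the reactant at its lowest located minimum. The climb to the saddle point comes out as a barrier that comes to 4.9 kcal/mol in electronic energy above the reactant at its lowest located minimum at ωB97M-V/def2-TZVP//B3LYP-D3(BJ)/def2-SVP in the gas phase. The blind forecast of 11.0 kcal/mol for the barrier in electronic energy above the reactant at its lowest located minimum at ωB97M-V/def2-TZVP//B3LYP-D3(BJ)/def2-SVP in the gas phase turned out 6.1 kcal/mol too high.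

The path also starts from a minimum of its own, and from there the calculation has a barrier that comes to 4.3 kcal/mol in electronic energy above the minimum at the reactant end of the path at ωB97M-V/def2-TZVP//B3LYP-D3(BJ)/def2-SVP in the gas phase.

Next comes the level of theory: on the geometries optimised at B3LYP-D3(BJ)/def2-SVP, the saddle point's and those of the minima on both sides, the barrier in electronic energy above the reactant at its lowest located minimum in the gas phase comes to 5.4 kcal/mol at B3LYP-D3(BJ)/def2-SVP, 3.5 kcal/mol at PBE0-D3(BJ)/def2-TZVP, 5.6 kcal/mol at ωB97X-D/def2-TZVP and 4.9 kcal/mol at ωB97M-V/def2-TZVP. With B3LYP-D3(BJ)/def2-SVP as the reference, PBE0-D3(BJ)/def2-TZVP//B3LYP-D3(BJ)/def2-SVP gives a barrier, counted from the reactant at its lowest located minimum, that is 1.9 kcal/mol lower, in electronic energy in the gas phase. Meanwhile, with B3LYP-D3(BJ)/def2-SVP as the reference, ωB97X-D/def2-TZVP//B3LYP-D3(BJ)/def2-SVP moves the barrier, counted from the reactant at its lowest located minimum, by no more than 0.2 kcal/mol, in electronic energy in the gas phase: the two values count as about the same.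

The continuum media come last. The barrier, counted from the reactant at its lowest located minimum, moves by 0.1 kcal/mol on the way from the gas phase into a conductor-like polarizable continuum model of acetonitrile, at B3LYP-D3(BJ)/def2-SVP, in electronic energy: the two values count as about the same, and the barrier, counted from the reactant at its lowest located minimum, moves by 0.0 kcal/mol on the way from the gas phase into the SMD (solvation model based on density) continuum model of acetonitrile, at B3LYP-D3(BJ)/def2-SVP, in electronic energy: the two values count as about the same. The barrier, counted from the reactant at its lowest located minimum, moves by 0.1 kcal/mol on the way from the gas phase into a conductor-like polarizable continuum model of toluene, at B3LYP-D3(BJ)/def2-SVP, in electronic energy: the two values count as about the same, and the barrier, counted from the reactant at its lowest located minimum, moves by 0.0 kcal/mol on the way from the gas phase into the SMD (solvation model based on density) continuum model of toluene, at B3LYP-D3(BJ)/def2-SVP, in electronic energy: the two values count as about the same.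

What remains is where the step leads. The step ends with a reaction energy of 0.0 kcal/mol in electronic energy between the reactant and the product, each at its lowest located minimum at ωB97M-V/def2-TZVP//B3LYP-D3(BJ)/def2-SVP in the gas phase. The blind forecast of 0.0 kcal/mol for the reaction energy in electronic energy between the reactant and the product, each at its lowest located minimum at ωB97M-V/def2-TZVP//B3LYP-D3(BJ)/def2-SVP in the gas phase turned out exactly right, which counts as a hit. The path closes with a reaction energy of -0.5 kcal/mol in electronic energy between the minima at the two ends of the path at ωB97M-V/def2-TZVP//B3LYP-D3(BJ)/def2-SVP in the gas phase. The same path also has a reaction energy of -0.4 kcal/mol in electronic energy between the minima at the two ends of the path at B3LYP-D3(BJ)/def2-SVP in the gas phase.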